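`C[C@H:9]1[CH:1]=[C:5](c2ccc(Br)cc2)[CH2:2][S:8]1(=O)=O>>C/[CH:9]=[CH:1]\[C:5](c1ccc(Br)cc1)=[CH2:2].O=[S:8]=O`

`C[C@H:9]1[CH:1]=[C:5](F)[CH2:2][S:8]1(=O)=O>>C/[CH:9]=[CH:1]\[C:5](F)=[CH2:2].O=[S:8]=O`

The pair shown is made of two reactions of a single class: each time, from left to right as drawn, a cheletropic loss of sulfur dioxide from a 3-sulfolene to a diene.

One change between the two: C5 carries a 4-bromophenyl group in the 4-bromophenyl member and a fluorine atom in the fluoro member. The rest of the drawing is shared, and I only need to write it once.

Left-hand side, both members: one molecule, a five-membered ring of S8, C9, C1, C5 and C2. S8 carries two oxygen atoms, C9 carries a methyl group and is a stereocentre, C2 is a methylene carbon, and C1-C5 is the ring's double bond. Right-hand side: two molecules, an open-chain diene with its atoms in the sequence C9, C1, C5, C2, and sulfur dioxide, made of S8 and its two oxygen atoms.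

Bonds: C9-S8 and C2-S8 break, and the ring is open. C9-C1 rises to a double bond. C5-C2 rises to a double bond. C1-C5 drops to a single bond. No pair of atoms that stands apart on the left is bonded on the right.

Where the group sits: on C5, itself an atom whose bonds change, in both members. C5 has no bond to S8 on either side; it stands next to C2, whose bond to S8 breaks, and two bonds away from C9. In the fluoro member, the fluorine atom is bonded directly to C5. In the 4-bromophenyl member, a carbon of the aryl ring is bonded to C5, and the bromine atom sits further off, at the opposite position of that ring.

Either member's reaction energy is a difference between the separate, relaxed molecules of the two sides: right-hand side less left-hand side; reactants and products keep the structures optimised at B3LYP-D3(BJ)/def2-SVP, at whichever level their energy is computed; which member has the lower, that is the more negative, reaction energy is said only for differences above 1.0 kcal/mol; gas phase and electronic energy are common to the four reaction energies.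

At B3LYP-D3(BJ)/def2-SVP, 12.3 kcal/mol is computed as the reaction energy of the 4-bromophenyl member, 5.5 kcal/mol as that of the fluoro member; the two differ by 6.8 kcal/mol, with the fluoro member the lower.

The 4-bromophenyl member has a reaction energy of 16.4 kcal/mol at B3LYP-D3(BJ)/def2-TZVP, the fluoro member one of 10.6 kcal/mol; the fluoro member's reaction energy is the lower of the two, by 5.8 kcal/mol.

On paper, the fluoro member's reaction forwards and the 4-bromophenyl member's backwards add up to an exchange, whose energy is the fluoro member's reaction energy less the 4-bromophenyl member's.

The shifts from B3LYP-D3(BJ)/def2-SVP to B3LYP-D3(BJ)/def2-TZVP are +4.1 kcal/mol (the 4-bromophenyl member) and +5.1 kcal/mol (the fluoro member); the difference reads -6.8 kcal/mol at B3LYP-D3(BJ)/def2-SVP and -5.8 kcal/mol at B3LYP-D3(BJ)/def2-TZVP and so changes by 1.0 kcal/mol.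

In this class, where 438 pairs of 294 reactions are counted, a reaction energy shifts by 4.2 kcal/mol in the median, a difference by 0.6 kcal/mol (sizes only); eight in ten differences change by 1.3 kcal/mol at most; ranking is possible at B3LYP-D3(BJ)/def2-SVP for 330 pairs: at B3LYP-D3(BJ)/def2-TZVP the ranking comes out the same in 299, opposite in none, too close to call in 31; this pair was itself counted for the class.

If a further pair from the class is to be judged, estimate the difference at B3LYP-D3(BJ)/def2-TZVP by the one at B3LYP-D3(BJ)/def2-SVP; eight times out of ten the two lie within 1.3 kcal/mol; the ranking is kept in 299 of 330 ranked pairs; a difference changes by 0.6 kcal/mol in the median, a reaction energy on its own shifts by 4.2 kcal/mol: at least twice as much; the counts compare one setting with the other and give no verdict on either level.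

Held against that rule, this pair's difference changes by 1.0 kcal/mol, within the rule's 1.3 kcal/mol; at B3LYP-D3(BJ)/def2-SVP as at B3LYP-D3(BJ)/def2-TZVP, the lower reaction energy belongs to the fluoro member.

How often such an estimate holds was counted on some computed cases of the class; for further cases it may hold less often.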